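A: Take the drawing: `Clc1cccc([C:4](=[CH:10]/[CH:6]=[CH2:7])/[CH:5]=[CH:8]\[CH3:3])c1>>Clc1cccc([C:4](/[CH:10]=[CH:6]\[CH3:7])=[CH:5]/[CH:8]=[CH2:3])c1`. C3 is a methyl end carrying H3, C7 is a methylene end, and the chlorophenyl ring sits on C4, in the middle of the chain between them.

B: Which bonds must change?

A: H3-C3 breaks and H3-C7 forms. C3-C8, C5-C4 and C10-C6 rise to double bonds, while C8-C5, C4-C10 and C6-C7 drop to single bonds.

B: What kind of step is that?

A: As drawn, from left to right, this step is a [1,7]-sigmatropic hydrogen shift.

B: What would one expect from the structures alone?

A: The forecaster reasoned that the hydrogen would travel through one cyclic transition state on a helically twisted chain. The forecaster reasoned that the aryl group would give no strong help through charge delocalization, since it stood at neither terminus. It expected a barrier typical of unactivated open-chain hydrogen shifts, with a small upward push from the aryl group. The forecaster reasoned that the product was the same molecule, so the two sides should match in energy.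

B: How high is the saddle point?

A: Let us fix the convention: energies are given in electronic energy at ωB97M-V/def2-TZVP//B3LYP-D3(BJ)/def2-SVP in the gas phase, unless something else is named, and a barrier is counted from the reactant at its lowest located minimum. The calculation gives a barrier in electronic energy above the reactant at its lowest located minimum at ωB97M-V/def2-TZVP//B3LYP-D3(BJ)/def2-SVP in the gas phase that comes to 27.3 kcal/mol. The blind forecast of 24.0 kcal/mol for the barrier in electronic energy above the reactant at its lowest located minimum at ωB97M-V/def2-TZVP//B3LYP-D3(BJ)/def2-SVP in the gas phase was 3.3 kcal/mol too low.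

B: That is the bare electronic figure. What do the vibrations do?

A: Zero-point energy brings a barrier in electronic energy with zero-point energy above the reactant at its lowest located minimum at ωB97M-V/def2-TZVP//B3LYP-D3(BJ)/def2-SVP in the gas phase that comes to 25.1 kcal/mol. Enthalpy brings a barrier in enthalpy above the reactant at its lowest located minimum at ωB97M-V/def2-TZVP//B3LYP-D3(BJ)/def2-SVP in the gas phase that comes to 24.1 kcal/mol. Harmonic free energy shows a barrier in free energy (harmonic, 1 atm) above the reactant at its lowest located minimum at ωB97M-V/def2-TZVP//B3LYP-D3(BJ)/def2-SVP in the gas phase that comes to 26.7 kcal/mol.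

B: And the soft modes?

A: The treatment of low modes after Grimme gives each vibration an entropy between that of a harmonic oscillator and that of a free rotor, and the softer the vibration, the closer to the rotor, while zero-point energy and enthalpy stay harmonic. That treatment shows a barrier in free energy (low modes after Grimme, 1 atm) above the reactant at its lowest located minimum at ωB97M-V/def2-TZVP//B3LYP-D3(BJ)/def2-SVP in the gas phase that comes to 26.3 kcal/mol.

B: What about the standard state?

A: The molar standard state shows a barrier in free energy (harmonic, 1 M) above the reactant at its lowest located minimum at ωB97M-V/def2-TZVP//B3LYP-D3(BJ)/def2-SVP in the gas phase that comes to 26.7 kcal/mol. With the low-mode treatment it shows a barrier in free energy (low modes after Grimme, 1 M) above the reactant at its lowest located minimum at ωB97M-V/def2-TZVP//B3LYP-D3(BJ)/def2-SVP in the gas phase that comes to 26.3 kcal/mol.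

B: Keep the geometries and vary the method. What then?

A: On the geometries optimised at B3LYP-D3(BJ)/def2-SVP, the saddle point's and those of the minima on both sides, the barrier in electronic energy above the reactant at its lowest located minimum in the gas phase comes to 21.0 kcal/mol at B3LYP-D3(BJ)/def2-SVP, 24.8 kcal/mol at M06-2X/6-31G(d), 25.2 kcal/mol at ωB97X-D/6-311+G(d,p) and 27.3 kcal/mol at ωB97M-V/def2-TZVP.

B: And each step away from the method of the geometries?

A: Going from B3LYP-D3(BJ)/def2-SVP to M06-2X/6-31G(d)//B3LYP-D3(BJ)/def2-SVP, in electronic energy in the gas phase, raises the barrier, counted from the reactant at its lowest located minimum, by 3.8 kcal/mol. Likewise, going from B3LYP-D3(BJ)/def2-SVP to ωB97X-D/6-311+G(d,p)//B3LYP-D3(BJ)/def2-SVP, in electronic energy in the gas phase, raises the barrier, counted from the reactant at its lowest located minimum, by 4.2 kcal/mol.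

B: Where does the step lead?

A: The calculation finds a 0.0 kcal/mol reaction energy in electronic energy between the minima at the two ends of the path at ωB97M-V/def2-TZVP//B3LYP-D3(BJ)/def2-SVP in the gas phase. It also has a 0.1 kcal/mol reaction energy in electronic energy between the minima at the two ends of the path at B3LYP-D3(BJ)/def2-SVP in the gas phase. The two sides show a 0.0 kcal/mol reaction energy in electronic energy between the separate, relaxed molecules of the two sides at ωB97M-V/def2-TZVP//B3LYP-D3(BJ)/def2-SVP in the gas phase. The blind forecast of 0.0 kcal/mol for the reaction energy in electronic energy between the separate, relaxed molecules of the two sides at ωB97M-V/def2-TZVP//B3LYP-D3(BJ)/def2-SVP in the gas phase was exactly right, which counts as a hit.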